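`C[CH2:9]C.N[N:5](O)[CH:3]=O`

Two methyl groups sit on C9 in the reaction as drawn, `C[CH2:9]C.N[N:5](O)[CH:3]=O>>C[CH:9](C)[CH:3]=O.N[NH:5]O`, while C3 carries a doubly bonded oxygen and a hydrogen, and N5 carries an amino group and a hydroxy group. Sorted by what happens to the bonds, this step stands with steps that start from two molecules, from a public data set, recomputed at one level, in which likewise a carbon-carbon bond forms, a hydrogen-nitrogen bond forms, a carbon-hydrogen bond breaks and a carbon-nitrogen bond breaks. In the steps of one class the same bonds change and the same ones share an atom; the members have at most 10 non-hydrogen atoms. One molecule is propane, and its central carbon C9 is the reacting carbon: a methylene carbon that bears H9, another hydrogen and the two methyl groups. The other molecule is a formamide with a doubly substituted nitrogen: its formyl carbon C3 is bonded to N5, and N5 bears a hydroxy oxygen and the nitrogen of an amino group, with no hydrogen of its own as drawn. Neither molecule carries a formal charge, and neither contains a ring. Two bonds break, C9-H9 in propane and N5-C3 in the formamide. Two bonds form, C9-C3 between the two molecules and H9-N5 on the nitrogen. At the saddle point the reacting atoms C9, H9, N5 and C3 form a ring of four atoms. One product is an aldehyde, isobutyraldehyde, in which C9 now bears the formyl group, its two methyl groups and one hydrogen. In the other product N5 now bears the former H9 beside its amino and hydroxy groups. The two barriers told here count from the separated molecules; in this class two molecules meet at the saddle point; all at B3LYP-D3(BJ)/def2-SVP, geometries and harmonic frequencies too, as ideal gases at 298.15 K and 1 atm each. From electronic to Gibbs free energy a barrier adds three changes: zero-point energy, thermal enthalpy, and entropy times minus the temperature. This step's barrier goes from 67.4 kcal/mol in electronic energy to 76.9 kcal/mol in free energy: by +9.5 kcal/mol. Taken alone the entropy term amounts to +12.3 kcal/mol; joining two freely moving molecules into one unit at the saddle point trades translation and rotation for vibration. 130 of this class's steps give a median correction of +9.7 kcal/mol; their middle four fifths span +8.3 kcal/mol to +11.2 kcal/mol; the step told here lies inside that range. To estimate a further step of this class, add 9.7 kcal/mol to its electronic barrier and expect to be within 1.5 kcal/mol, as for at least four in five counted steps. For this step the sum is 77.1 kcal/mol, the computed barrier 76.9 kcal/mol: a gap of 0.2 kcal/mol, inside the margin.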